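`COC[C:3](=[CH2:5])[N-:4][N+:2]#[C:7]c1ccccc1`

Which bonds have to be made and which broken among C7, C5, C3, N4 and N2? Read them off the labels: `COC[C:3](=[CH2:5])[N-:4][N+:2]#[C:7]c1ccccc1>>COC[C:3]1=[N:4][N:2]=[C:7](c2ccccc2)[CH2:5]1`. The step drawn here, read from left to right, is a 1,5-electrocyclisation of an N-vinyl nitrile imine. Start with the left side. You have an open chain, C5, C3, N4, N2, C7, neutral overall but with two formal charges: minus on N4, plus on N2. C3 and C5 share a double bond at one end, N2 and C7 a triple bond at the other. And the right side? There you have a neutral five-membered ring of C3, N4, N2, C7 and C5, with no formal charge on any atom. What is new in it? C7-C5 forms and closes the ring; that is the one new bond, and no bond breaks outright. What becomes of the multiple bonds? C3-C5 drops to a single bond. N4-C3 rises to a double bond. C7-N2, a triple bond on the left, is a double bond on the right. What sits at the reacting atoms? C7 bears a phenyl group, C5 is a methylene end with two hydrogens, and C3, the ring neighbour of C5, bears a methoxymethyl group. By reaction energy is meant the difference between the reactant and the product, each at its lowest located minimum; the comparison is of electronic energies in the gas phase; one set of geometries, optimised at B3LYP-D3(BJ)/def2-SVP, serves both levels. This step's reaction energy reads -38.2 kcal/mol at B3LYP-D3(BJ)/def2-SVP and -51.0 kcal/mol at ωB97M-V/def2-TZVP: a shift of -12.8 kcal/mol. Within the class, over 133 counted steps, the same change of level shifts the reaction energy by -11.2 kcal/mol in the median, by -12.4 kcal/mol to -10.3 kcal/mol in eight of ten; this step is among those counted and lies under that span. For a further step in this class, take 11.2 kcal/mol off its reaction energy at B3LYP-D3(BJ)/def2-SVP to estimate the one at ωB97M-V/def2-TZVP; the margin is 1.2 kcal/mol, as far as that span reaches from the median; the margin tells how well the one level can stand in for the other in this class, not how accurate either is. For this step the rule yields -38.2 kcal/mol less 11.2 kcal/mol, that is -49.4 kcal/mol; the calculation at ωB97M-V/def2-TZVP has -51.0 kcal/mol, a gap of 1.6 kcal/mol, outside the margin.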